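A: Read `Cc1ccc([C:6]([O:1][CH2:3][CH:4]=[CH2:5])=[CH2:9])cc1` as drawn. O1 links two carbon fragments. On one side it is bonded to C6, which also carries the para-methylphenyl ring and the terminal methylene C9 through a double bond. On the other side it is bonded to the methylene C3, then comes C4, then the terminal methylene C5, with C4-C5 drawn double.

B: So the chain runs C9, C6, O1, C3, C4, C5. Which bonds must change to reach `Cc1ccc([C:6](=[O:1])[CH2:9][CH2:5][CH:4]=[CH2:3])cc1`?

A: C9-C5 forms and O1-C3 breaks. C6-O1 rises to a double bond, and so does C3-C4. C9-C6 drops to a single bond, and so does C4-C5. The aryl ring stays on C6 and ends up next to the new carbonyl group.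

B: And the saddle point, what shape does it take?

A: There the reacting atoms form a ring of six atoms, in the boat shape. That geometry and the minima on both sides were optimised at B3LYP-D3(BJ)/def2-SVP.

B: Then the open questions. How high is the barrier at the geometry's own level? What does each other level give for that same step? Set the convention before any energy.

A: Throughout, energies are given in electronic energy at B3LYP-D3(BJ)/def2-SVP in the gas phase, unless something else is named, and a barrier is counted from the reactant at its lowest located minimum. The optimised structures yield a 28.6 kcal/mol barrier in electronic energy above the reactant at its lowest located minimum at B3LYP-D3(BJ)/def2-SVP in the gas phase.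

B: And the energy between the two sides?

A: The ketone comes out with a reaction energy of -20.8 kcal/mol in electronic energy between the separate, relaxed molecules of the two sides at B3LYP-D3(BJ)/def2-SVP in the gas phase.

B: Begin with the same method stripped of its dispersion term.

A: That single point has a 32.1 kcal/mol barrier in electronic energy above the reactant at its lowest located minimum at B3LYP/def2-SVP//B3LYP-D3(BJ)/def2-SVP in the gas phase. On the term itself, at B3LYP-D3(BJ)/def2-SVP, in electronic energy, the D3(BJ) dispersion term lowers the barrier, counted from the reactant at its lowest located minimum, by 3.5 kcal/mol.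

B: Keep the dispersion term now and change the basis set.

A: The result is a 27.1 kcal/mol barrier in electronic energy above the reactant at its lowest located minimum at B3LYP-D3(BJ)/def2-TZVP//B3LYP-D3(BJ)/def2-SVP in the gas phase. Against the starting level, in electronic energy in the gas phase, the change from B3LYP-D3(BJ)/def2-SVP to B3LYP-D3(BJ)/def2-TZVP//B3LYP-D3(BJ)/def2-SVP lowers the barrier, counted from the reactant at its lowest located minimum, by 1.5 kcal/mol.

B: What about the reaction energy there?

A: It appears as a reaction energy of -20.7 kcal/mol in electronic energy between the separate, relaxed molecules of the two sides at B3LYP-D3(BJ)/def2-TZVP//B3LYP-D3(BJ)/def2-SVP in the gas phase.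

B: Next name in the series, at its two basis sets.

A: The first of these has a 31.7 kcal/mol barrier in electronic energy above the reactant at its lowest located minimum at PBE0-D3(BJ)/def2-SVP//B3LYP-D3(BJ)/def2-SVP in the gas phase. For this pair, in electronic energy in the gas phase, the change from B3LYP-D3(BJ)/def2-SVP to PBE0-D3(BJ)/def2-SVP//B3LYP-D3(BJ)/def2-SVP raises the barrier, counted from the reactant at its lowest located minimum, by 3.1 kcal/mol.

B: And with the other basis set?

A: Here we get a 30.4 kcal/mol barrier in electronic energy above the reactant at its lowest located minimum at PBE0-D3(BJ)/def2-TZVP//B3LYP-D3(BJ)/def2-SVP in the gas phase. Set beside the geometry's own level, in electronic energy in the gas phase, the change from B3LYP-D3(BJ)/def2-SVP to PBE0-D3(BJ)/def2-TZVP//B3LYP-D3(BJ)/def2-SVP raises the barrier, counted from the reactant at its lowest located minimum, by 1.8 kcal/mol.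

B: One level remains.

A: It returns a 34.1 kcal/mol barrier in electronic energy above the reactant at its lowest located minimum at ωB97X-D/def2-TZVP//B3LYP-D3(BJ)/def2-SVP in the gas phase.

B: What is its shift?

A: As computed, in electronic energy in the gas phase, the change from B3LYP-D3(BJ)/def2-SVP to ωB97X-D/def2-TZVP//B3LYP-D3(BJ)/def2-SVP raises the barrier, counted from the reactant at its lowest located minimum, by 5.5 kcal/mol.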